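The forecaster judged from `N#Cc1ccc([N:4]=[N+:2]=[N-:7])cc1.C[C:5](C)=[CH:6][N+](=O)[O-]>>C[C:5]1(C)[N:4](c2ccc(C#N)cc2)[N:2]=[N:7][C@@H:6]1[N+](=O)[O-]` that the alkene should be strongly electron-poor through its nitro group and that the para cyano group should make the azide electron-poor too.

The step drawn here, read from left to right, is a 1,3-dipolar cycloaddition of an azide to an alkene.

Partner A is `N#Cc1ccc([N:4]=[N+:2]=[N-:7])cc1`, which bears N2, N4 and N7, and partner B is `C[C:5](C)=[CH:6][N+](=O)[O-]`, which bears C5 and C6. In the drawing, N4 carries the aryl ring, N7 is the unsubstituted end of the azide, C5 carries two methyl groups and C6 carries the nitro group. Two bonds must form, N4-C5 and N7-C6, and a ring closes.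

Which of the two bonds should be further on at the saddle point? The forecaster reasoned that the highest occupied orbital of the azide would meet the lowest unoccupied orbital of the alkene. It expected the largest coefficients of these orbitals on N4 and on C5. N4-C5 should therefore be the more developed bond, and N7-C6 should trail it at a longer distance.

How high should the barrier be? The forecaster reasoned from three effects on its height. The nitro group should bring it down, the electron-poor aryl group should push it up somewhat, and the fully substituted carbon C5 should add a little more.

Where should the saddle point sit between the two ends of the path? The forecaster reasoned that one bond would be advanced and the other still long, and that the ring would form with energy released. It concluded that the transition state would be central.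

Now the calculation. How many stages lie between the two sides? The path runs in one stage. Its saddle point carries a single imaginary frequency of 387i cm-1. As for the motion across the saddle, N4-C5 makes up 41% of the stretching of the two forming bonds in the imaginary mode, and N7-C6 makes up 59% of the stretching of the two forming bonds in the imaginary mode.

How long are the forming bonds at that point? The optimised structure has N4-C5 at 2.13 Å at the transition state. The forecast of 2.02 Å for N4-C5 was 0.11 Å too short, which counts as a hit. Beside it stands N7-C6 at 2.10 Å. The forecast of 2.50 Å for N7-C6 was 0.40 Å too long. For comparison, the finished ring has N4-C5 at 1.49 Å at the product end of the path and N7-C6 at 1.46 Å.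

How high is the climb? Unless something else is named, barriers are counted from the separated molecules and given in electronic energy, in the gas phase, at ωB97M-V/def2-TZVP//B3LYP-D3(BJ)/def2-SVP. One set of structures, the saddle point and the minima on both sides as optimised at B3LYP-D3(BJ)/def2-SVP, gives a barrier in electronic energy above the separated molecules in the gas phase of 14.1 kcal/mol at B3LYP-D3(BJ)/def2-SVP, 18.1 kcal/mol at B3LYP-D3(BJ)/def2-TZVP, 17.0 kcal/mol at M06-2X/6-31G(d), 22.4 kcal/mol at M06-2X/def2-TZVP and 19.2 kcal/mol at ωB97M-V/def2-TZVP. The blind forecast of 18.0 kcal/mol for the barrier in electronic energy above the separated molecules at ωB97M-V/def2-TZVP//B3LYP-D3(BJ)/def2-SVP in the gas phase was 1.2 kcal/mol too low, which counts as a hit.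

What do the two molecules pay to reach the saddle shape? The calculation assigns 23.5 kcal/mol of electronic energy to distort partner A into its transition-state shape at B3LYP-D3(BJ)/def2-SVP in the gas phase. For the second molecule it assigns 12.1 kcal/mol of electronic energy to distort partner B into its transition-state shape at B3LYP-D3(BJ)/def2-SVP in the gas phase. Once distorted, the pair meets with an electronic interaction energy of -21.4 kcal/mol between the two distorted partners at the transition state at B3LYP-D3(BJ)/def2-SVP in the gas phase. The full step carries a -26.2 kcal/mol reaction energy at ωB97M-V/def2-TZVP//B3LYP-D3(BJ)/def2-SVP in the gas phase, in electronic energy, between the separate, relaxed molecules of the two sides.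

One convention remains: the bond orders are of Wiberg's kind, in the IAO basis and the charges are IAO charges, at B3LYP-D3(BJ)/def2-SVP. How far have the bonds come at the saddle point? The bond order of N4-C5 at the transition state, 0.33, and that of N7-C6, 0.38, are about the same. Among the bonds already present, the computed structure has C5-C6 with a bond order of 1.40 at the transition state and N2-N7 with a bond order of 2.12. Bond by bond, N4-C5 has covered 36% of the way to its product bond order, and N7-C6 has covered 37% of the way to its product bond order. The two forming bonds have made 37% of their change in bond order on average. Set side by side, N7-C6 and N4-C5 are about equally far along at the transition state. On the place of the saddle point along the path, the blind forecast that the transition state would be central does not hold: the transition state is early.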